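`CO[C:9]1=[C:4](OC(C)=O)[CH2:7][O:6][C:3](=O)[CH2:8]1`

Study notes, a lactone losing carbon dioxide. A methoxy group sits on C9, an acetoxy group sits on C4, and those two carbons share the ring double bond. C8 is next to C9 and carries the bond to the carbonyl carbon C3. C7 is next to C4 and carries the bond to the ring oxygen O6. The ring is a six-membered lactone.

The step as drawn: `CO[C:9]1=[C:4](OC(C)=O)[CH2:7][O:6][C:3](=O)[CH2:8]1>>CO[C:9]([C:4](OC(C)=O)=[CH2:7])=[CH2:8].O=[C:3]=[O:6]`.

The step drawn here, read from left to right, is a retro-hetero-Diels-Alder loss of carbon dioxide from a 3,6-dihydro-2-pyranone to a diene.

C8-C3 breaks, C7-O6 breaks, C8-C9 rises to a double bond, C4-C7 rises to a double bond, O6-C3 rises to a double bond, and C9-C4 drops to a single bond.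

The forecaster expected the methoxy group on C9 to push electron density toward C8 and to lower the barrier somewhat. The acetoxy group on C4 was thought to give the C7-O6 cleavage a smaller help. It reasoned that the stretching of two strong bonds at once would outweigh that help. The forecaster reasoned that carbon dioxide would be an exceptionally stable product and that the diene would gain conjugation. It judged that trading two ring single bonds for two pi bonds would be costly. It thought that the substituents on adjacent carbons would twist the diene and limit that gain. It expected the reaction to release energy on balance.

Now to the energies. Unless something else is named, an energy here is an electronic energy at ωB97M-V/def2-TZVP on geometries from B3LYP-D3(BJ)/def2-SVP in the gas phase, and a barrier is counted from the reactant at its lowest located minimum.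

For the saddle point the calculation has a 36.6 kcal/mol barrier in electronic energy above the reactant at its lowest located minimum at ωB97M-V/def2-TZVP//B3LYP-D3(BJ)/def2-SVP in the gas phase. The blind forecast of 44.0 kcal/mol for the barrier in electronic energy above the reactant at its lowest located minimum at ωB97M-V/def2-TZVP//B3LYP-D3(BJ)/def2-SVP in the gas phase was 7.4 kcal/mol too high.

Zero-point energy is the first correction, and with it comes a 34.5 kcal/mol barrier in electronic energy with zero-point energy above the reactant at its lowest located minimum at ωB97M-V/def2-TZVP//B3LYP-D3(BJ)/def2-SVP in the gas phase. Enthalpy is next, with a 34.4 kcal/mol barrier in enthalpy above the reactant at its lowest located minimum at ωB97M-V/def2-TZVP//B3LYP-D3(BJ)/def2-SVP in the gas phase.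

The free energy of activation is the gap in free energy between the saddle point and the reactant, the quantity that belongs in a rate expression.

The harmonic treatment brings a 35.0 kcal/mol barrier in free energy (harmonic, 1 atm) above the reactant at its lowest located minimum at ωB97M-V/def2-TZVP//B3LYP-D3(BJ)/def2-SVP in the gas phase. Treating the low modes separately brings a 34.8 kcal/mol barrier in free energy (low modes after Grimme, 1 atm) above the reactant at its lowest located minimum at ωB97M-V/def2-TZVP//B3LYP-D3(BJ)/def2-SVP in the gas phase. For the other standard state there are a 35.0 kcal/mol barrier in free energy (harmonic, 1 M) above the reactant at its lowest located minimum at ωB97M-V/def2-TZVP//B3LYP-D3(BJ)/def2-SVP in the gas phase and a 34.8 kcal/mol barrier in free energy (low modes after Grimme, 1 M) above the reactant at its lowest located minimum at ωB97M-V/def2-TZVP//B3LYP-D3(BJ)/def2-SVP in the gas phase.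

Now where the step leads. The path closes with a reaction energy of -7.3 kcal/mol in electronic energy between the minima at the two ends of the path at ωB97M-V/def2-TZVP//B3LYP-D3(BJ)/def2-SVP in the gas phase. The geometry method alone has a reaction energy of -7.8 kcal/mol in electronic energy between the minima at the two ends of the path at B3LYP-D3(BJ)/def2-SVP in the gas phase. The separated products come to a reaction energy of -0.9 kcal/mol in electronic energy between the separate, relaxed molecules of the two sides at ωB97M-V/def2-TZVP//B3LYP-D3(BJ)/def2-SVP in the gas phase. The blind forecast of -7.0 kcal/mol for the reaction energy in electronic energy between the separate, relaxed molecules of the two sides at ωB97M-V/def2-TZVP//B3LYP-D3(BJ)/def2-SVP in the gas phase was 6.1 kcal/mol too low.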